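Notes to self on the fragmentation of `[H]/N=C\C(=O)CC`. What the forecaster could see: the drawn structures, the list of changing bonds, the method and the medium. What it could not see: any energy, any length, any bond order from the calculation.

The structures come before anything else. The labelled reaction is `[H]/[N:4]=[CH:1]\[C:5](=O)[CH2:6][CH3:2]>>[CH2:2]=[CH2:6].O=[C:5]=[CH:1][NH2:4]`. The reactant carries an imine nitrogen N4 doubly bonded to C1. C1 is joined to the carbonyl carbon C5, and C5 bears an ethyl group made of C6 and the terminal carbon C2. H2 is one of the hydrogens on C2. In the step N4-H2 forms, C2-H2 breaks and C6-C5 breaks. The ethyl carbons leave as `[CH2:2]=[CH2:6]`, and what remains is `[NH2:4][CH:1]=[C:5]=O`. As drawn, C6-C2 rises to a double bond, C5-C1 rises to a double bond and C1-N4 drops to a single bond. At the transition state the reacting atoms H2, C2, C6, C5, C1 and N4 form a ring of six atoms.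

Now the forecast. The forecaster reasoned that the step pays with two sigma bonds and receives only pi bonds back, which is mistaken, since the N4-H2 sigma bond also forms. It thought the cumulated product would be high in energy. The forecaster judged the nitrogen a reasonable place for the hydrogen to go, and it thought the carbonyl conjugation would help spread the electron shift over C5 and C1. The forecaster argued that the methyl hydrogen is unactivated, with nothing on C2 that would weaken its bond. It therefore expected a barrier in the upper range for this kind of process. For the geometry, the forecaster pictured the hydrogen roughly midway between carbon and nitrogen, and it expected the carbon-carbon bond to be considerably stretched. On position, the forecaster thought the energy balance should push the saddle point toward the products, but it reasoned that a hydrogen caught midway would keep it from being clearly late, and its guess was central.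

On to the calculation, geometry before energy. The path runs in one stage. The carbon-hydrogen bond starts with C2-H2 at 1.10 Å at the reactant end of the path, and the optimised saddle point has C2-H2 at 1.47 Å at the transition state. The forecast of 1.35 Å for C2-H2 is 0.12 Å shorter than the calculated value and counts as a hit. The hydrogen's new partner sits close by, with N4-H2 at 1.22 Å, against N4-H2 at 1.02 Å at the product end of the path. Next the carbon-carbon bond to the carbonyl carbon: the reactant minimum has C6-C5 at 1.52 Å at the reactant end of the path, and at the saddle point I find C6-C5 at 2.06 Å at the transition state. For that length, the forecast of 2.05 Å for C6-C5 is 0.01 Å shorter than the calculated value and counts as a hit.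

What moves along the reaction coordinate? The saddle point has a single imaginary frequency of 1078i cm-1. Within that mode, C2-H2 makes up 57% of the stretching of the three forming and breaking bonds in the imaginary mode, and N4-H2 makes up 41% of the stretching of the three forming and breaking bonds in the imaginary mode. By contrast, C6-C5 makes up 3% of the stretching of the three forming and breaking bonds in the imaginary mode.

How high is the climb? A convention to fix beforehand: barriers are counted from the minimum at the reactant end of the path; unless something else is named they are given in electronic energy, in the gas phase, at ωB97M-V/def2-TZVP//B3LYP-D3(BJ)/def2-SVP. The two ends of the path are separated by a 35.2 kcal/mol reaction energy in electronic energy between the minima at the two ends of the path at ωB97M-V/def2-TZVP//B3LYP-D3(BJ)/def2-SVP in the gas phase. For the barrier across the methods, keeping the structures of the saddle point and of the minima on both sides as B3LYP-D3(BJ)/def2-SVP gave them, the barrier in electronic energy above the minimum at the reactant end of the path in the gas phase is 60.8 kcal/mol at B3LYP-D3(BJ)/def2-SVP, 66.1 kcal/mol at M06-2X/def2-TZVP and 68.2 kcal/mol at ωB97M-V/def2-TZVP. Set against this, the blind forecast of 47.0 kcal/mol for the barrier in electronic energy above the minimum at the reactant end of the path at ωB97M-V/def2-TZVP//B3LYP-D3(BJ)/def2-SVP in the gas phase lies 21.2 kcal/mol under the calculated value.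

Finally, how far along is the saddle point? A note on definitions: bond orders are Wiberg bond orders in the IAO basis and charges are IAO charges, at B3LYP-D3(BJ)/def2-SVP. The two breaking bonds can be put side by side: the bond order of C2-H2 at the transition state, 0.37, is smaller than that of C6-C5, 0.43. The new bond to nitrogen shows a bond order of 0.55 for N4-H2 at the transition state. The three bonds that only change order show a bond order of 1.42 for C6-C2, a bond order of 1.28 for C5-C1 and a bond order of 1.38 for C1-N4. Expressed as progress, on average the three forming and breaking bonds stand at 60% of their change in bond order. The whole set of changes has a synchronicity of 0.97 at the transition state. As to where the transition state lies on the path, the blind forecast that the transition state would be central does not hold: the saddle point is late.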